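I look at the ring in `CCC[CH:2]1[CH2:3][O:5][CH2:1]1`. It is a four-membered ring: O5, two methylene carbons and one methine carbon. C1 and C3 are the methylene carbons, and each is bonded to O5. C2 sits opposite the oxygen and bears the propyl chain. The products are `CCC[CH:2]=[CH2:1]` and `[O:5]=[CH2:3]`. I read off the changes. C2-C3 breaks. O5-C1 breaks. C2-C1 rises to a double bond. C3-O5 rises to a double bond. I commit to that list and go on.

What would one expect from the drawing alone? The forecaster reasoned that breaking O5-C1 would leave an oxygen-centred site and a primary carbon, which it judged a poor arrangement. The forecaster argued that breaking C2-C3 would leave a secondary centre at C2 beside the propyl chain. It thought C3 would be helped by a lone pair on O5. The forecaster concluded that C2-C3 should be further along at the saddle point and mostly broken. It expected O5-C1 to be clearly stretched but to keep substantial bonding. For the barrier, the forecaster reasoned that a four-centre cleavage of this kind should be costly, and it expected the zero-point term to take something off.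

Bond orders (Wiberg, IAO basis) and IAO charges are ours, at B3LYP-D3(BJ)/def2-SVP on the geometries of the data set of Grambow, Pattanaik and Green, as is any energy named at that level. The saddle point and the energies at B97-D3/def2-mSVP are that set's own: electronic energies with zero-point energy in the gas phase, each side as the set optimised it, the molecules of a side together as one complex. The set checked that the motion of the imaginary mode fits the bonds that change, and it reports no path followed down from the saddle point.

I take the reactant lengths as my reference. The optimised ring has C2-C3 at 1.55 Å in the reactant and O5-C1 at 1.45 Å. Now the saddle point, where the reacting atoms form a ring of four atoms. There I find 1.96 Å for C2-C3 and 2.08 Å for O5-C1 at the transition state. On the carbon-carbon distance, the forecast of 2.25 Å for C2-C3 was 0.29 Å too long. The forecast of 1.75 Å for O5-C1 was 0.33 Å too short.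

How far has each bond come? I turn to the bond orders: C2-C3 stands at 51% of its change in bond order, and O5-C1 stands at 61% of its change in bond order. As to the ranking of the two, the blind forecast that C2-C3 would be further along than O5-C1 at the transition state has the numbers leaning against it: they put O5-C1 ahead, though not by enough on every measure for a firm call. The two bonds that gain double-bond character come next. The calculation shows C2-C1 with a bond order of 1.28 at the transition state and C3-O5 with a bond order of 1.32. Where does that place the saddle point between the two sides? This is a central transition state.

Only now the energies. The climb is a barrier above the reactant that comes to 56.9 kcal/mol. For this height, the blind forecast of 60.0 kcal/mol for the barrier was 3.1 kcal/mol too high. I set the two sides against each other and get a -0.7 kcal/mol reaction energy. The way back has a reverse barrier of 57.7 kcal/mol above the products' complex.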